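`C[N+:2](=[CH2:5])[N-:9]C(=O)C(F)(F)F.C1CC1[CH:6]=[CH2:7]>>C[N:2]1[CH2:5][CH2:7][C@H:6](C2CC2)[N:9]1C(=O)C(F)(F)F`

`C[N+:2](=[CH2:5])[N-:9]C(=O)C(F)(F)F.C=CC[CH:6]=[CH2:7]>>C=CC[C@@H:6]1[N:9](C(=O)C(F)(F)F)[N:2](C)[CH2:5][CH2:7]1`

Read from left to right, both reactions drawn here are of one class: each is a 1,3-dipolar cycloaddition of an azomethine imine to an alkene.

Same in both: the dipole and the bonds it makes. The dipole is an azomethine imine. N2 carries a methyl group and the formal plus charge and is double-bonded to the methylene carbon C5; N9, bonded to N2, carries the formal minus charge and a trifluoroacetyl group. The other partner in each case is a terminal alkene, with a methylene end C7 double-bonded to C6, and C6 carries one hydrogen and the group that varies.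

Bond changes, the same for the cyclopropyl member and the allyl member: C5-C7 forms and N9-C6 forms. C5-N2 drops to a single bond, and C7-C6 drops to a single bond.

The one change between the two is the group on C6, an atom that gets a new bond. In the cyclopropyl member it is a cyclopropyl ring, joined to C6 through one ring carbon. In the allyl member it is an allyl group, a methylene carrying a vinyl end; that partner is a diene with two terminal double bonds, and one of them reacts.

Each product is a saturated five-membered ring with two adjacent nitrogens, a pyrazolidine. Around the ring the atoms run N2, C5, C7, C6, N9. The methyl group stays on N2 and the trifluoroacetyl group on N9. C6 is a stereocentre bearing the cyclopropyl ring in one product and the allyl group, its double bond intact, in the other.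

The zero of both barriers is the separated molecules; the energies at both levels rest on the geometries optimised at B3LYP-D3(BJ)/def2-SVP; every barrier below is an electronic energy in the gas phase; at 1.0 kcal/mol or less a gap counts as too close to call. For the cyclopropyl member the barrier at M06-2X/def2-TZVP is 8.6 kcal/mol, for the allyl member it is 10.7 kcal/mol; the cyclopropyl member's is the lower by 2.1 kcal/mol. At ωB97M-V/def2-TZVP, the cyclopropyl member has a barrier of 8.2 kcal/mol and the allyl member one of 10.0 kcal/mol; the gap is 1.8 kcal/mol, and the lower barrier is the cyclopropyl member's. From M06-2X/def2-TZVP to ωB97M-V/def2-TZVP the cyclopropyl member's barrier moves by -0.4 kcal/mol and the allyl member's by -0.7 kcal/mol; taken as the allyl member's barrier less the cyclopropyl member's, the gap is +2.1 kcal/mol at M06-2X/def2-TZVP and +1.8 kcal/mol at ωB97M-V/def2-TZVP, a move of 0.3 kcal/mol. For the 242 pairs counted in this class, which 267 reactions make up, a gap moves by 0.2 kcal/mol in the median where a barrier moves by 0.7 kcal/mol (sizes alone), and by 0.4 kcal/mol or less in eight pairs of ten; taken over the 189 pairs whose gap is called at M06-2X/def2-TZVP: the same order at ωB97M-V/def2-TZVP in 182, the other order in none, too close to call in 7; this pair is one of those counted. With a further pair of the class in view, take the gap at M06-2X/def2-TZVP as the estimate of the gap at ωB97M-V/def2-TZVP, usually to within 0.4 kcal/mol; the barriers themselves move at least twice as far: 0.7 kcal/mol in the median against 0.2 kcal/mol; these numbers are on the change of level alone, not on how true either level is. Worked on this pair: a move of 0.3 kcal/mol, within the allowance of 0.4 kcal/mol; the cyclopropyl member has the lower barrier at M06-2X/def2-TZVP and at ωB97M-V/def2-TZVP alike: the order holds.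

How often such an estimate holds was counted on some computed cases of the class; for further cases it may hold less often.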